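`C[N:9]([C:1](=O)[OH:6])[C:4](N)=O`

Three groups sit on N9 in the reaction `C[N:9]([C:1](=O)[OH:6])[C:4](N)=O>>C[N:9]=[C:1]=O.N[C:4](=O)[OH:6]`: a methyl group, a carboxyl group joined through C1, and a carbamoyl group joined through C4. C1 carries a carbonyl oxygen and the hydroxyl oxygen O6. C4 carries a carbonyl oxygen and an amino group. N9 bears no hydrogen, and the reactant is a single open-chain molecule with no ring as drawn.

A class means here the same pattern of bonds that form, break or change their order, between the same elements; its members are steps of two public data sets, computed anew.

Which bonds are lost? Two bonds break, N9-C4 and C1-O6. The first of these parts the carbamoyl carbon from the central nitrogen, and the second parts the hydroxyl oxygen from the carboxyl carbon. The one molecule of the reactant therefore comes apart into two.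

Where does the hydroxyl group end up? C4-O6 forms, so O6 changes partners from C1 to C4. Its hydrogen stays on O6 as drawn on both sides of the reaction, and no bond to hydrogen is among those that change. The methyl group on N9 and the amino group on C4 are also carried through untouched.

Which atoms make up the reacting core? There are four of them: N9, C1, O6 and C4. At the saddle point these reacting atoms form a ring of four atoms.

What is new in the products? N9-C1 rises to a double bond, which gives methyl isocyanate, `C[N:9]=[C:1]=O`, where C1 now bears its carbonyl oxygen and N9 and nothing else. The other product is carbamic acid, `N[C:4](=O)[OH:6]`, where C4 now bears O6 in place of N9.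

Electronic energies in the gas phase, barriers from the minimum at the reactant end of the path; both levels on geometries from B3LYP-D3(BJ)/def2-SVP. 64.8 kcal/mol at B3LYP/def2-SVP, 65.2 kcal/mol at B3LYP-D3(BJ)/def2-SVP: this step's barrier moves by +0.4 kcal/mol between the two. The 143 steps of its class computed alike show -0.3 kcal/mol in the median for that change, eight of ten between -1.0 kcal/mol and +0.3 kcal/mol: this step lies over the upper end of that span. A small median move, -0.3 kcal/mol: what counts on a next step of this class computed alike is the allowance, 0.7 kcal/mol around the barrier at B3LYP/def2-SVP with the median added: it held in eight of ten or more of these steps. For this step the sum is 64.5 kcal/mol and the barrier at B3LYP-D3(BJ)/def2-SVP 65.2 kcal/mol: 0.7 kcal/mol apart, within the allowance; the allowance is the longer of the span's two sides, so a step beyond the span's nearer end can still lie within the allowance; with nothing added the two barriers lie 0.4 kcal/mol apart; this step is itself among the 143 steps counted.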